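`CO[C-:4]([CH:8]=[CH2:2])[N+:1]#[C:9]C>>CO[C:4]1=[CH:8][CH2:2][C:9](C)=[N:1]1`

`CC(C)C[C-:4]([CH:8]=[CH2:2])[N+:1]#[C:9]C>>CC(C)C[C:4]1=[CH:8][CH2:2][C:9](C)=[N:1]1`

Each of the two reactions drawn here, read from left to right, is a 1,5-electrocyclisation of a C-vinyl nitrile ylide.

One group is all that separates these two starting materials: the methoxy member carries a methoxy group on C4, joined through its oxygen, and the isobutyl member carries an isobutyl group there, joined through its methylene carbon. The rest of the drawing is the same in both. Each molecule is an open chain of five atoms: C2, C8, C4, N1, C9. A vinyl group, made of C8 and its methylene end C2, hangs on C4, which bears the formal negative charge. C4 is bonded to N1, which bears the formal positive charge and holds C9 by a triple bond; C9 carries a methyl group. In both reactions the two ends of the chain meet: C9-C2 forms, and no bond breaks. In the same step C4-C8 rises to a double bond, C8-C2 drops to a single bond, and the triple bond from the nitrogen to its carbon partner becomes a double bond. C4, the carrier of the changed group, is an end of C4-C8 and neither end of the new bond; it lies two bonds from C2 and two bonds from C9. Each product is a neutral five-membered ring of N1, C4, C8, C2 and C9.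

The numbers compared are electronic energies in the gas phase; both levels are asked on one set of geometries, optimised at B3LYP-D3(BJ)/def2-SVP; no lower barrier is named where the two lie within 1.0 kcal/mol; for either member a barrier is the height above the reactant at its lowest located minimum.

For the methoxy member the barrier at B3LYP/def2-SVP is 11.2 kcal/mol, for the isobutyl member it is 13.5 kcal/mol; the gap is 2.3 kcal/mol, and the lower barrier is the methoxy member's.

The barriers at B3LYP-D3(BJ)/def2-SVP are 10.1 kcal/mol for the methoxy member and 13.0 kcal/mol for the isobutyl member, a gap of 2.9 kcal/mol with the methoxy member as the lower.

The barriers move by -1.1 kcal/mol for the methoxy member and by -0.5 kcal/mol for the isobutyl member between B3LYP/def2-SVP and B3LYP-D3(BJ)/def2-SVP; the isobutyl member's barrier less the methoxy member's makes a gap of +2.3 kcal/mol before the change and of +2.9 kcal/mol after, a move of 0.6 kcal/mol.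

Over 112 counted pairs, made of 98 reactions of this class, a barrier's move has a median size of 1.1 kcal/mol, a gap's move one of 0.4 kcal/mol, and eight of ten gaps move by no more than 0.8 kcal/mol; the order that is called at B3LYP/def2-SVP, in 61 pairs, stands at B3LYP-D3(BJ)/def2-SVP in 47, is turned round in none and is too close to call in 14; the count holds this pair too.

Turning to a further pair of the class, take the gap at B3LYP/def2-SVP as the estimate of the gap at B3LYP-D3(BJ)/def2-SVP, usually to within 0.8 kcal/mol; a single barrier is another matter: its median move, 1.1 kcal/mol, is at least twice the gap's, 0.4 kcal/mol; how true either level is lies outside these numbers.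

With 0.6 kcal/mol, the move of this pair's gap lies within the 0.8 kcal/mol that eight of ten keep; the methoxy member has the lower barrier at B3LYP/def2-SVP and at B3LYP-D3(BJ)/def2-SVP alike: the order holds.

How often such an estimate holds was counted on some computed cases of the class; for further cases it may hold less often.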